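Note to self, the step to run in my head: `CC(C)c1cccc(-[c:1]2[n:2][s:4][c:6](=O)[o:7]2)c1>>CC(C)c1cccc([C:1]#[N+:2][S-:4])c1.O=[C:6]=[O:7]`. The forecaster pictured the five-membered ring splitting into two fragments. The step drawn here, read from left to right, is a loss of carbon dioxide from a 1,3,4-oxathiazol-2-one to a nitrile sulfide.

Reading the left side atom by atom: C1 carries the aryl ring and is bonded to N2 and O7, N2 is bonded to S4, and S4 is bonded to C6. C6 is bonded back to O7 and carries a second oxygen outside the ring. The isopropyl group stands meta to the heterocycle on the aryl ring. On the right side are two molecules. One is the nitrile sulfide, drawn with C1 triple-bonded to N2, a formal positive charge on N2 and a formal negative charge on S4. The other is carbon dioxide, made up of C6, O7 and that second oxygen. The two bonds that break are C1-O7 and S4-C6, and no new bond forms as drawn.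

The forecaster reasoned that a stable, isolable heterocycle should need heating to come apart. The forecaster expected the aryl group on C1 to lower the barrier slightly by conjugating with the developing triple bond. The isopropyl group was thought to have negligible influence.

On geometry, the forecaster reasoned that the two bonds should not break in step. The forecaster argued that C1-O7 should be the one further along relative to its starting length, because its rupture would let C1 and N2 gain triple-bond character and let O7 become a carbonyl oxygen of carbon dioxide. S4-C6 was expected to start as the longer bond and to reach the longer distance at the transition state. The forecaster pictured fragments largely formed in shape but still clearly bonded at that point. The forecaster concluded that the transition state would be central.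

Now the calculation. Conventions for everything below: barriers are counted from the reactant at its lowest located minimum; unless something else is named they are given in free energy (harmonic, 1 atm), in the gas phase, at ωB97M-V/def2-TZVP//B3LYP-D3(BJ)/def2-SVP. Across the whole step the computed balance is a 7.8 kcal/mol reaction energy in free energy (harmonic, 1 atm) between the separate, relaxed molecules of the two sides at ωB97M-V/def2-TZVP//B3LYP-D3(BJ)/def2-SVP in the gas phase.

The surrounding medium gets a quick check: going from the gas phase to the SMD (solvation model based on density) continuum model of acetonitrile at B3LYP-D3(BJ)/def2-SVP, in electronic energy, lowers the barrier, counted from the reactant at its lowest located minimum, by 1.5 kcal/mol. The second check: going from the gas phase to the SMD (solvation model based on density) continuum model of toluene at B3LYP-D3(BJ)/def2-SVP, in electronic energy, moves the barrier, counted from the reactant at its lowest located minimum, by 0.9 kcal/mol, which counts as about the same.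

Next, the height of the climb: keeping the structures of the saddle point and of the minima on both sides as B3LYP-D3(BJ)/def2-SVP gave them, the barrier in free energy (harmonic, 1 atm) above the reactant at its lowest located minimum in the gas phase is 30.0 kcal/mol at B3LYP-D3(BJ)/def2-SVP, 30.7 kcal/mol at B3LYP/6-31G(d), 29.3 kcal/mol at B3LYP-D3(BJ)/def2-TZVP, 36.7 kcal/mol at ωB97X-D/def2-SVP and 37.5 kcal/mol at ωB97M-V/def2-TZVP. The blind forecast of 31.0 kcal/mol for the barrier in free energy (harmonic, 1 atm) above the reactant at its lowest located minimum at ωB97M-V/def2-TZVP//B3LYP-D3(BJ)/def2-SVP in the gas phase came out 6.5 kcal/mol too low.

On to the geometry. The transition state comes with a single imaginary frequency of 403i cm-1. For the carbon-oxygen bond of the ring, the optimised structures have C1-O7 measuring 1.37 Å at the reactant end of the path, then C1-O7 measuring 2.06 Å at the transition state. The forecast of 1.98 Å for C1-O7 came out 0.08 Å too short, which counts as a hit.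

On the sulfur side, the optimised structures have S4-C6 measuring 1.79 Å at the reactant end of the path, then S4-C6 measuring 2.18 Å at the transition state. The forecast of 2.32 Å for S4-C6 came out 0.14 Å too long, which counts as a hit.

What does the motion over the saddle look like? Of the stretching of the two breaking bonds in the imaginary mode, C1-O7 makes up 60%.

Lengths alone leave open how far each bond has gone, so bond orders and charges come next. For those, by bond order is meant the Wiberg bond order in the IAO basis, by charge the IAO charge, at B3LYP-D3(BJ)/def2-SVP. The bond order of C1-O7 at the transition state, 0.27, is smaller than that of S4-C6, 0.53. The other two bonds in play carry a bond order of 2.22 for C1-N2 at the transition state and a bond order of 1.54 for C6-O7.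

Charges need both ends of the path to say anything. The sulfur has a charge of 0.35 e on S4 at the reactant end of the path, then a charge of 0.11 e on S4 at the transition state. The ring oxygen has a charge of -0.30 e on O7 at the reactant end of the path, then a charge of -0.44 e on O7 at the transition state.

Then the course of the bond changes. The path runs in one stage, and along the path C1-O7 changes before S4-C6. In numbers, C1-O7 has made 74% of its change in bond order at the transition state, while S4-C6 has made 49% of its change in bond order.

How far along is the transition state overall? On average the two breaking bonds stand at 62% of their change in bond order. The blind forecast that the transition state would be central does not hold: this is a late transition state.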